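`COC(=O)CC[C@@:9]1([O:4]C)[N:7]=[N:3]1`

Two bonds have to break, C9-N7 and C9-N3, and the drawn reaction makes no bond between atoms that were not already bonded: `COC(=O)CC[C@@:9]1([O:4]C)[N:7]=[N:3]1>>COC(=O)CC[C:9][O:4]C.[N:7]#[N:3]`. As drawn, from left to right, this step is a loss of dinitrogen from a diazirine to a carbene. The reactant, `COC(=O)CCC1(OC)N=N1`, holds a three-membered ring of one carbon and two nitrogens. In the labelled form, `COC(=O)CC[C@@:9]1([O:4]C)[N:7]=[N:3]1`, C9 is the ring carbon, and N7 and N3 are joined to each other by a double bond. Each of these two nitrogens has one bond to C9 and carries no other substituent. C9 bears no hydrogen: it has two bonds into the ring, one bond to O4 of a methoxy group, and one bond to a methylene carbon. That carbon starts a chain of two methylene groups, and the chain ends in a methyl ester. The ester group stands outside the reacting atoms, and none of its bonds is among those that change. No atom carries a formal charge on either side of the arrow. Breaking C9-N7 and C9-N3 opens the ring and sets N7 and N3 free as a single molecule, `[N:7]#[N:3]`, in which N7-N3 is drawn as a triple bond. The other product, `C[O:4][C:9]CCC(=O)OC`, has C9 as a carbene centre with two neighbours, O4 and the methylene carbon of the chain, and no bond to nitrogen. C9-O4 is drawn as a single bond on both sides of the arrow. Gas phase, electronic energies, barriers from the reactant at its lowest located minimum; the geometries come from B3LYP-D3(BJ)/def2-SVP. From B3LYP-D3(BJ)/def2-SVP to ωB97M-V/def2-TZVP this step's barrier goes from 26.7 kcal/mol to 28.6 kcal/mol: by +1.9 kcal/mol. Among the 53 steps of its class computed alike the median move is +1.5 kcal/mol; between -0.2 kcal/mol and +2.6 kcal/mol lie eight of ten: this step lies inside that span. Add the class's median to a barrier at B3LYP-D3(BJ)/def2-SVP: in eight of ten or more of these steps the sum lay within 1.7 kcal/mol of the barrier at ωB97M-V/def2-TZVP; on a next step of the class allow for as much. On this step itself 26.7 kcal/mol with the median added gives 28.2 kcal/mol, 0.4 kcal/mol from the 28.6 kcal/mol at ωB97M-V/def2-TZVP: within that allowance; without the median added the miss is 1.9 kcal/mol; this step is itself among the 53 steps counted.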